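Take the ring of five atoms in which the bonds change, as drawn for the cyanomethyl member: `CC(C)/[CH:6]=[S+:2]/[O-:8].C[C:9](CC#N)=[CH2:3]>>CC(C)[C@@H:6]1[S:2][O:8][C@@:9](C)(CC#N)[CH2:3]1`. C6, S2 and O8 come from `CC(C)/[CH:6]=[S+:2]/[O-:8]`, and C3 and C9 from the alkene `C[C:9](CC#N)=[CH2:3]`. Two bonds form, C6-C3 and O8-C9. C3-C9 drops to a single bond, and C6-S2 drops to a single bond too. The second member has the same ring atoms: `CC(C)/[CH:6]=[S+:2]/[O-:8].CO[C:9](C)=[CH2:3]>>CO[C@:9]1(C)[O:8][S:2][C@@H:6](C(C)C)[CH2:3]1`.

One group is changed, and it stands on C9: cyanomethyl in one member, methoxy in the other, each beside a methyl group. C9 is itself an atom that gains a bond. What has to be known? How high is each barrier? Does the change on C9 touch the bond at C9 alone, or the other new bond as well?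

Energies first, and the terms they are told in: here the level is ωB97M-V/def2-TZVP//B3LYP-D3(BJ)/def2-SVP in the gas phase, energies are told in electronic energy and a barrier is measured from the separated molecules, save where something else is named. In the calculation, from the methoxy member to the cyanomethyl member the barrier in electronic energy above the separated molecules at ωB97M-V/def2-TZVP//B3LYP-D3(BJ)/def2-SVP in the gas phase goes down by 2.0 kcal/mol, from 17.0 kcal/mol to 15.0 kcal/mol.

Two barriers leave the structures open, and each transition state has to be looked at in turn. Both are endo, with methyl as the reference group. The group stands on C9. The bond to ask about next is O8-C9. How long is it in each member? O8-C9 at the transition state of the methoxy member, 2.61 Å, is longer than that bond at the transition state of the cyanomethyl member, 2.26 Å. How far has it come? Here bond orders are Wiberg bond orders in the IAO basis, at B3LYP-D3(BJ)/def2-SVP, and the share of its change in bond order that O8-C9 has made at the transition state of the methoxy member, 15%, is smaller than that at the transition state of the cyanomethyl member, 27%.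

The other new bond, C6-C3, has C3 next to C9. Has the change reached it? The optimised structures have 2.15 Å for C6-C3 and 2.61 Å for O8-C9 at the transition state of the methoxy member, and 2.17 Å for C6-C3 and 2.26 Å for O8-C9 at the transition state of the cyanomethyl member. The two members are about the same in the C6-C3 distance and the share of its change in bond order that C6-C3 has made, all at the transition state.

Which of the two new bonds has come further in the methoxy member? At the transition state of the methoxy member, C6-C3 is further along than O8-C9. And where on the path do the two saddle points stand? The transition state is early in both members.

Where does the step end? The calculation finds that the reaction energy in electronic energy between the separate, relaxed molecules of the two sides at ωB97M-V/def2-TZVP//B3LYP-D3(BJ)/def2-SVP in the gas phase for the methoxy member, -39.8 kcal/mol, and that for the cyanomethyl member, -40.0 kcal/mol, are about the same.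

What barrier does the method of the geometries give by itself? Here the barrier in electronic energy above the separated molecules at B3LYP-D3(BJ)/def2-SVP in the gas phase for the methoxy member, 6.0 kcal/mol, is higher than that for the cyanomethyl member, 3.9 kcal/mol.

Does the O8-C9 distance at the transition state go along with the barrier here?

In this pair the lower barrier in electronic energy above the separated molecules at ωB97M-V/def2-TZVP//B3LYP-D3(BJ)/def2-SVP in the gas phase goes with the shorter O8-C9 distance at the transition state.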